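Bonds to make and break in `c1ccc(-[c:2]2nc[cH:7][n:5][n:8]2)cc1.C1CC1[C:6]#[CH:4]>>c1ccc(-[c:2]2nc[cH:7][cH:4][c:6]2C2CC2)cc1.[N:5]#[N:8]`: C2-C6 and C7-C4 form, C2-N8 and N5-C7 break.

The step drawn here, read from left to right, is a Diels-Alder reaction of a triazine or pyridazine with an alkyne in which dinitrogen leaves in the same kinetic step. From the saddle point the path followed at this level leads down to the aromatic ring and dinitrogen and passes the bicyclic adduct's geometry without stopping at a minimum.

Left side, molecule one: `c1ccc(-[c:2]2nc[cH:7][n:5][n:8]2)cc1` is a six-membered aromatic ring of three nitrogens and three carbons, with a phenyl group on C2. Going round from C2, the ring runs through an unlabelled nitrogen, an unlabelled carbon with one hydrogen, C7 with one hydrogen, then N5 and N8, and N8 closes back onto C2. N5 and N8 are neighbours and carry no substituent. Two ring atoms separate C2 from C7 on either path round the ring.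

Molecule two: `[CH:4]#[C:6]C1CC1` is a terminal alkyne. C6 and C4 share the triple bond, C4 carries one hydrogen, and C6 carries a cyclopropyl group, a three-membered carbon ring.

Note the pairing at the new bonds: C6, the alkyne carbon with the cyclopropyl group, ends up on C2, the ring carbon with the phenyl group. C4, with its hydrogen, ends up on C7, with its hydrogen.

Right side: `c1ccc(-[c:2]2nc[cH:7][cH:4][c:6]2C2CC2)cc1` is a six-membered pyridine ring whose one nitrogen is the unlabelled atom next to C2. The phenyl and cyclopropyl groups now stand on neighbouring ring atoms. C6-C4, triple in the alkyne, is an aromatic ring bond here. The other product, `[N:5]#[N:8]`, is dinitrogen: N5 and N8 joined by a triple bond and bonded to nothing else.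

Reaction energies are differences between the separate, relaxed molecules of the two sides; only the level of the energy changes: the geometries are those of B3LYP-D3(BJ)/def2-SVP; electronic energies in the gas phase are used throughout. This step's reaction energy reads -87.4 kcal/mol at B3LYP/def2-SVP and -92.7 kcal/mol at B3LYP-D3(BJ)/def2-SVP; that is a shift of -5.3 kcal/mol. Among the 156 steps counted for this class, the median shift is -3.9 kcal/mol and eight of ten fall between -5.6 kcal/mol and -2.8 kcal/mol; this step is among those counted and lies inside that span. With a further step of this class in hand, the class's rule gives its reaction energy at B3LYP-D3(BJ)/def2-SVP as the one at B3LYP/def2-SVP less 3.9 kcal/mol, usually to within 1.7 kcal/mol, as far as that span reaches from the median; what the margin covers is the shift's spread among the counted steps, not the error of either level. This step by the rule: -87.4 kcal/mol less 3.9 kcal/mol comes to -91.3 kcal/mol; the calculation at B3LYP-D3(BJ)/def2-SVP has -92.7 kcal/mol, a gap of 1.4 kcal/mol, inside the margin.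

How often such an estimate holds was counted on some computed cases of the class; for further cases it may hold less often.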